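`[CH2:8]=[NH+:9][CH2-:2].CC(=O)OCC[C:4]#[CH:5]`

Exam question: follow the reaction below from its two partners to the finished ring, and state where its transition state lies and how its two new bonds form.

The ring in which the bonds change has five atoms: C8, N9 and C2 from one partner, C4 and C5 from the other. The reaction as drawn is `[CH2:8]=[NH+:9][CH2-:2].CC(=O)OCC[C:4]#[CH:5]>>CC(=O)OCC[C:4]1=[CH:5][CH2:8][NH:9][CH2:2]1`. The step drawn here, read from left to right, is a 1,3-dipolar cycloaddition of an azomethine ylide to an alkyne.

In `[CH2:8]=[NH+:9][CH2-:2]` the three atoms form a chain: C8 is a methylene carbon doubly bonded to N9, N9 carries the positive charge and a hydrogen, and C2 is a methylene end with the negative charge, singly bonded to N9. In `[CH:5]#[C:4]CCOC(C)=O` C5 is the terminal carbon of the triple bond and carries a hydrogen, while C4 carries a two-carbon chain that ends at the oxygen of the ester group. Two bonds form, C8-C5 and C2-C4, so the terminal carbon ends up on C8 and the substituted carbon on C2. C8-N9 drops to a single bond. The product `CC(=O)OCC[C:4]1=[CH:5][CH2:8][NH:9][CH2:2]1` is a five-membered ring with one nitrogen and one carbon-carbon double bond, and the chain with the ester group stays on the ring. In it, C4 and C5 are the two ends of that double bond, and N9 is neutral.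

For the terms of this answer, by bond order is meant the Wiberg bond order in the IAO basis, by charge the IAO charge. Where on the path does the transition state lie? 26% of the stretch of the path in which the bonds change lies before the transition state. Judged by how far the bond changes have come at the transition state, 18% on average (under 40% early, over 60% late), the transition state is early; the per cent of the stretch says where it lies on the way, which is another measure.

From here on, unless something else is named, an energy here is an electronic energy at B3LYP-D3(BJ)/def2-SVP in the gas phase and a barrier is counted from the complex of the two partners. The atom pairs to watch are C8 with C5 and C2 with C4. Once 25% of the stretch of the path in which the bonds change lies behind, the electronic energy at B3LYP-D3(BJ)/def2-SVP in the gas phase has come to 3.4 kcal/mol above the complex of the two partners; C8-C5 measures 2.53 Å (bond order 0.20), C2-C4 measures 2.53 Å (0.19).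

How high is the transition state? The calculation finds a barrier of 3.5 kcal/mol above the complex of the two partners, in electronic energy at B3LYP-D3(BJ)/def2-SVP in the gas phase. Recomputed on that geometry, the climb comes out as a barrier of 4.4 kcal/mol above the complex of the two partners, in electronic energy at ωB97M-V/def2-TZVP//B3LYP-D3(BJ)/def2-SVP in the gas phase.

Do C8-C5 and C2-C4 change one after the other or in the same stretch of the path? Along the path C8-C5 and C2-C4 change together, and at the transition state, C8-C5 and C2-C4 are about equally far along. As for the profile, the path runs in one stage. Counted bond by bond, C8-C5 has made half of its change by 50% of the stretch of the path in which the bonds change, and C2-C4 has made half of its change by 51% of that stretch.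

Atoms C5 and C4 are the ones to watch from here on. Once 52% of the stretch of the path in which the bonds change lies behind, the electronic energy at B3LYP-D3(BJ)/def2-SVP in the gas phase has come to 5.4 kcal/mol below the complex of the two partners; C8-C5 measures 2.20 Å (bond order 0.55), C2-C4 measures 2.20 Å (0.52). At 52% of that stretch the path is not yet at its end: the energy there lies 74.1 kcal/mol above the minimum at the product end of the path. The calculation gives a reaction energy that comes to -79.5 kcal/mol between the minima at the two ends of the path, in electronic energy at B3LYP-D3(BJ)/def2-SVP in the gas phase.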